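`COC(OC)[CH2:4][C:2](C)(C)[Se@@:3](C)=[O:7]`

Which hydrogen does the oxygen on selenium pick up in `COC(C[C:2](C)([CH3:5])[Se@:3](C)=[O:7])OC`: one from the methyl group or one from the methylene group?

Let us take it slowly and start from the drawing. Se3 carries a methyl group and the oxygen O7, and it is bonded to C2. C2 has no hydrogen of its own. Its other neighbours are two methyl groups and a methylene group. That methylene carbon holds two hydrogens and also carries a carbon with two methoxy groups, the dimethoxymethyl group. Two kinds of hydrogen are in question, then, each on a carbon next to C2.

Take the methyl hydrogen path. The methyl carbon is labelled C5 here, and we call its hydrogen H5: `COC(C[C:2](C)([CH3:5])[Se@:3](C)=[O:7])OC>>COC(C[C:2](C)=[CH2:5])OC.C[Se:3][OH:7]`. H5-O7 forms, H5-C5 breaks and C2-Se3 breaks, and C5-C2 rises to a double bond while Se3-O7 drops to a single bond. The products are the alkene `C=C(C)CC(OC)OC` and `C[Se]O`.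

Now take the methylene hydrogen path. The methylene carbon is labelled C4, and we call its hydrogen H4: `COC(OC)[CH2:4][C:2](C)(C)[Se@@:3](C)=[O:7]>>COC(OC)[CH:4]=[C:2](C)C.C[Se:3][OH:7]`. The reactants drawn for the two paths are mirror images, but either enantiomer can take either path. H4-O7 forms, H4-C4 breaks and C2-Se3 breaks, and C4-C2 rises to a double bond while Se3-O7 drops to a single bond. The alkene is now `COC([CH:4]=[C:2](C)C)OC`, and the selenium product is again `C[Se]O`. The bonds that change are alike in kind, so the paths differ in which neighbour of C2 gives up its hydrogen.

What would one expect from the structures alone? The forecaster pictured a cyclic transition state that would bring the groups on the two carbons toward an eclipsed arrangement. It reasoned that C5 would bring only its hydrogens into that region. The forecaster expected that the dimethoxymethyl group on C4 would be pressed against the methyl groups on C2, and that this contact would raise the methylene transition state. It thought that the more substituted alkene from the methylene path should push back; it judged that this effect would be the smaller one. The forecaster expected that the methyl hydrogen path would have the lower barrier, and it guessed a figure for the gap.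

For everything that comes next, unless something else is named, an energy here is an electronic energy at ωB97M-V/def2-TZVP on geometries from B3LYP-D3(BJ)/def2-SVP in the gas phase and a barrier is counted from the reactant at its lowest located minimum. The blind forecast that the methyl hydrogen path would have the lower barrier does not hold: the barrier in electronic energy above the reactant at its lowest located minimum at ωB97M-V/def2-TZVP//B3LYP-D3(BJ)/def2-SVP in the gas phase on the methylene hydrogen path, 25.1 kcal/mol, is lower than that on the methyl hydrogen path, 26.5 kcal/mol. On the size of the gap, the blind forecast of 1.5 kcal/mol for the gap by which the methyl hydrogen path would lie below the other, both barriers taken in electronic energy above the reactant at its lowest located minimum at ωB97M-V/def2-TZVP//B3LYP-D3(BJ)/def2-SVP in the gas phase, came out 2.9 kcal/mol too large.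

The methylene hydrogen path is favoured over the methyl hydrogen path, of the paths computed. As a single number, the barrier in electronic energy above the reactant at its lowest located minimum at ωB97M-V/def2-TZVP//B3LYP-D3(BJ)/def2-SVP in the gas phase of the methyl hydrogen path lies 1.4 kcal/mol above that of the methylene hydrogen path.

Now let us look inside the two transition states, one question at a time. Charges are IAO charges and bond orders are Wiberg bond orders in the IAO basis, at B3LYP-D3(BJ)/def2-SVP. Along the reaction coordinate, the transition state is central in both paths. Going through the methyl hydrogen path bond by bond, at the transition state of the methyl hydrogen path, H5-O7, H5-C5 and C2-Se3 are about equally far along. On the other branch, at the transition state of the methylene hydrogen path, C2-Se3 and H4-C4 are about equally far along. Set side by side, the two paths are about the same in the mean share of their change in bond order that the three forming and breaking bonds have made, the charge on C2, the charge on Se3, the charge on O7 and the synchronicity, all at the transition state.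

What differs is the atom that gives up the hydrogen: C5 is a methyl carbon on one path, and C4 is a methylene carbon bearing the dimethoxymethyl group on the other. The hydrogen in transit and its carbon carry 0.23 e on H5 at the transition state of the methyl hydrogen path and -0.44 e on C5. The matching atoms carry 0.23 e on H4 at the transition state of the methylene hydrogen path and -0.31 e on C4.

Now compare the two sets of products. The reaction energy in electronic energy between the separate, relaxed molecules of the two sides at ωB97M-V/def2-TZVP//B3LYP-D3(BJ)/def2-SVP in the gas phase on the methylene hydrogen path, 2.2 kcal/mol, and that on the methyl hydrogen path, 3.0 kcal/mol, are about the same.

Turning to the level that produced the geometries, the barrier in electronic energy above the reactant at its lowest located minimum at B3LYP-D3(BJ)/def2-SVP in the gas phase on the methylene hydrogen path, 18.6 kcal/mol, and that on the methyl hydrogen path, 19.5 kcal/mol, are about the same.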